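Question: for the ring contraction `C[C:6]1(C)N[C:2](N)=[N:7][C:1]1=O>>C[C:6]1(C)N[C:2]1(N)[N:7]=[C:1]=O`, where along the path does the transition state lie, how high is the barrier, and how do the two carbon-carbon bonds change on the way?

The reactant `C[C:6]1(C)N[C:2](N)=[N:7][C:1]1=O` is a five-membered ring. C6 carries two methyl groups and is bonded to a ring nitrogen that bears a hydrogen and to the carbonyl carbon C1. C1 is bonded on its other side to N7. N7 is drawn with a double bond to C2. C2 carries an amino group and is bonded to the same ring nitrogen as C6. In the product `C[C:6]1(C)N[C:2]1(N)[N:7]=[C:1]=O` a three-membered ring is made of C6, C2 and that nitrogen, and C2 bears the amino group and an isocyanate group built from N7, C1 and the oxygen. To get there, C6-C2 forms and C6-C1 breaks. As drawn, C1-N7 rises to a double bond and C2-N7 drops to a single bond. The reacting atoms C6, C1, N7 and C2 form a ring of four atoms at the transition state.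

What would one expect from the structures alone? The forecaster reasoned that a strong carbon-carbon bond has to be cut and that the isocyanate group would pay back only part of the cost. It reasoned further that closing a three-membered ring and giving up the conjugation of the amidine unit should be costly. The methyl groups on the migrating carbon and the amino group on the receiving carbon were thought to offset this only slightly, so the forecaster expected a barrier above what pericyclic reactions usually show. The forecaster judged the product to be the side of greater energy, so the transition state should look like the product and come late. The forecaster pictured the old bond of the migrating carbon stretching before the carbon could swing over to its new partner, so that breaking would run ahead of forming. It expected all of this to happen in a single passage over one transition state, and it expected no resting place on the way.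

Now the path itself, from the reactant end. Two conventions come before the numbers: the level is B3LYP-D3(BJ)/def2-SVP in the gas phase and the energies are given in electronic energy, unless something else is named; a barrier is counted from the minimum at the reactant end of the path; and by bond order is meant the Wiberg bond order in the IAO basis. The place to look near the middle is the migrating carbon C6 between its two partners: at 51% of the stretch of the path in which the bonds change the electronic energy at B3LYP-D3(BJ)/def2-SVP in the gas phase is 74.0 kcal/mol above the minimum at the reactant end of the path, with C6-C2 at 2.09 Å (bond order 0.13), C6-C1 at 2.31 Å (0.38). Where is the top of the climb? The transition state lies at 65% of the stretch of the path in which the bonds change. Its height comes out as a barrier in electronic energy above the minimum at the reactant end of the path at B3LYP-D3(BJ)/def2-SVP in the gas phase that comes to 79.3 kcal/mol. A single-point calculation on the same geometries yields a barrier in electronic energy above the minimum at the reactant end of the path at ωB97M-V/def2-TZVP//B3LYP-D3(BJ)/def2-SVP in the gas phase that comes to 82.3 kcal/mol. On the height, the blind forecast of 60.0 kcal/mol for the barrier in electronic energy above the minimum at the reactant end of the path at B3LYP-D3(BJ)/def2-SVP in the gas phase lies 19.3 kcal/mol under the calculated value. Regarding the place of the saddle point, the blind forecast that the transition state would be late holds: judged by how far the bond changes have come, the transition state is late.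

Next comes the question of how the two bonds of C6 stand relative to each other. C6-C1 is half changed at 46% of the stretch of the path in which the bonds change, and C6-C2 is half changed at 69% of that stretch. As to the sequence, the blind forecast that C6-C1 would change before C6-C2 along the path has the numbers leaning its way: they put C6-C1 ahead, though not by enough on every measure for a firm call. The forecast that the path would run in one stage holds: along the path the bonds change in one stage.

What remains is the product end of the stretch, where the three-membered ring and the isocyanate group are to be looked at: at 100% of the stretch of the path in which the bonds change the electronic energy at B3LYP-D3(BJ)/def2-SVP in the gas phase is 64.0 kcal/mol above the minimum at the reactant end of the path, with C6-C2 at 1.66 Å (bond order 0.80), C6-C1 at 2.69 Å (0.00).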